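Question: for the step `FC(F)(F)c1ccc([N:3]=[N+:5]=[N-:4])cc1.[CH:9]#[CH:7]>>FC(F)(F)c1ccc(-[n:3]2[n:5][n:4][cH:7][cH:9]2)cc1`, what barrier do two kinds of calculation on one set of geometries give, and what allowance does that leave for a next step of its class?

The azide `[N-:4]=[N+:5]=[N:3]c1ccc(C(F)(F)F)cc1` is a chain of three nitrogens, N3, N5 and N4, attached to a benzene ring. N3 is bonded to a ring carbon, and the trifluoromethyl group stands para to it on that ring. N5, the middle atom of the chain, carries a formal positive charge. N4, the terminal atom, carries a formal negative charge and bears no substituent. The other reactant, `[CH:9]#[CH:7]`, is acetylene: its two carbons, C9 and C7, are joined by a triple bond, and each bears one hydrogen. As drawn, from left to right, this step is a 1,3-dipolar cycloaddition of an azide to an alkyne.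

Each end of the azide chain bonds to one carbon of the alkyne. N3-C9 forms between the aryl-bearing nitrogen and C9, and N4-C7 forms between the terminal nitrogen and C7. Two bonds form and none breaks as drawn: the three nitrogens stay linked in the order N3, N5, N4, and C9 stays bonded to C7. C9-C7 is drawn as a triple bond in the reactant and stands as a ring bond in the product, and N3-N5 and N5-N4 are drawn as double bonds in the azide and likewise stand as ring bonds in the product. The product `FC(F)(F)c1ccc(-[n:3]2[cH:9][cH:7][n:4][n:5]2)cc1` holds a new five-membered ring of three nitrogens and two carbons, and it is drawn without formal charges. In that ring N3 bears the benzene ring, and C7 and C9 each keep their hydrogen.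

Electronic energies in the gas phase, barriers from the separated molecules; both levels on geometries from B3LYP-D3(BJ)/def2-SVP. At B3LYP-D3(BJ)/def2-SVP this step's barrier is 13.5 kcal/mol, at B3LYP-D3(BJ)/def2-TZVP 16.7 kcal/mol: a move by +3.2 kcal/mol. For that change the class's median is +3.6 kcal/mol over 125 steps computed alike; eight of ten lie between +3.0 kcal/mol and +4.8 kcal/mol; this step lies inside that span. For a next step of this class computed alike: add the class's median to the barrier at B3LYP-D3(BJ)/def2-SVP and allow for 1.2 kcal/mol: so near the sum came to the barrier at B3LYP-D3(BJ)/def2-TZVP in eight of ten or more of these steps. For this step the sum is 17.1 kcal/mol and the barrier at B3LYP-D3(BJ)/def2-TZVP 16.7 kcal/mol: 0.4 kcal/mol apart, within the allowance.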